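Start with what sits around the reacting atoms in `C[c:8]1o[c:5](C)[cH:1][cH:3]1.c1cc(C[CH:2]=[O:6])co1>>C[C@@:8]12O[C@@:5](C)([CH:1]=[CH:3]1)[O:6][C@H:2]2Cc1ccoc1`. C8 and C5 each carry a methyl group, and both flank the ring oxygen of the methylated furan. C2 is the aldehyde carbon, double-bonded to O6, and it carries a methylene group leading to a second furan ring.

What has to change? Two new bonds join the partners: C8-C2 forms and C5-O6 forms. C8-C3 drops to a single bond, C1-C5 drops to a single bond, C2-O6 drops to a single bond, and C3-C1 rises to a double bond.

As drawn, from left to right, this step is a hetero-Diels-Alder reaction of a diene with a heterodienophile.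

How high should the barrier be, judging from the structures alone? The forecaster thought the furan ring would be a reluctant diene. It reasoned that a plain aldehyde would be a weak partner. It expected the two methyl groups to lower the barrier somewhat.

And the end of the path? The forecaster reasoned that a carbonyl pi bond would be stronger than an alkene pi bond. It thought the loss of the furan ring's stabilization would cost further. It expected the methyl groups to add some stabilization to the product. It expected the adduct to lie below the separated molecules.

Now you need numbers. Here the level is ωB97M-V/def2-TZVP//B3LYP-D3(BJ)/def2-SVP in the gas phase, energies are told in electronic energy and a barrier is measured from the separated molecules, save where something else is named. The calculation gives a barrier of 19.9 kcal/mol at ωB97M-V/def2-TZVP//B3LYP-D3(BJ)/def2-SVP in the gas phase, in electronic energy, above the separated molecules. The blind forecast of 27.0 kcal/mol for the barrier in electronic energy above the separated molecules at ωB97M-V/def2-TZVP//B3LYP-D3(BJ)/def2-SVP in the gas phase turned out 7.1 kcal/mol too high.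

What happens when you change the kind of energy? Start with zero-point energy: the climb stands at a barrier of 21.6 kcal/mol at ωB97M-V/def2-TZVP//B3LYP-D3(BJ)/def2-SVP in the gas phase, in electronic energy with zero-point energy, above the separated molecules. Enthalpy comes next, with a barrier of 20.6 kcal/mol at ωB97M-V/def2-TZVP//B3LYP-D3(BJ)/def2-SVP in the gas phase, in enthalpy, above the separated molecules. Free energy follows, and here you read a barrier of 35.9 kcal/mol at ωB97M-V/def2-TZVP//B3LYP-D3(BJ)/def2-SVP in the gas phase, in free energy (harmonic, 1 atm), above the separated molecules. The low-mode treatment brings a barrier of 36.1 kcal/mol at ωB97M-V/def2-TZVP//B3LYP-D3(BJ)/def2-SVP in the gas phase, in free energy (low modes after Grimme, 1 atm), above the separated molecules.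

For a dissolved species, the standard state is a fixed reference concentration, the one at which its free energy is quoted. On that footing you read a barrier of 34.0 kcal/mol at ωB97M-V/def2-TZVP//B3LYP-D3(BJ)/def2-SVP in the gas phase, in free energy (harmonic, 1 M), above the separated molecules. The low-mode treatment on the same footing brings a barrier of 34.2 kcal/mol at ωB97M-V/def2-TZVP//B3LYP-D3(BJ)/def2-SVP in the gas phase, in free energy (low modes after Grimme, 1 M), above the separated molecules.

And the level of theory? Keeping the structures of the saddle point and of the minima on both sides as B3LYP-D3(BJ)/def2-SVP gave them, the barrier in electronic energy above the separated molecules in the gas phase is 18.6 kcal/mol at B3LYP-D3(BJ)/def2-SVP, 27.9 kcal/mol at B3LYP/6-31G(d), 18.2 kcal/mol at PBE0-D3(BJ)/def2-TZVP, 19.3 kcal/mol at ωB97X-D/def2-SVP and 19.9 kcal/mol at ωB97M-V/def2-TZVP. Measure each against the level that made the geometries, and from B3LYP-D3(BJ)/def2-SVP to B3LYP/6-31G(d)//B3LYP-D3(BJ)/def2-SVP the barrier, counted from the separated molecules, rises by 9.3 kcal/mol; both barriers are in electronic energy in the gas phase. Next, from B3LYP-D3(BJ)/def2-SVP to PBE0-D3(BJ)/def2-TZVP//B3LYP-D3(BJ)/def2-SVP the barrier, counted from the separated molecules, moves by 0.4 kcal/mol: the two values count as about the same; both barriers are in electronic energy in the gas phase. Then, from B3LYP-D3(BJ)/def2-SVP to ωB97X-D/def2-SVP//B3LYP-D3(BJ)/def2-SVP the barrier, counted from the separated molecules, moves by 0.7 kcal/mol: the two values count as about the same; both barriers are in electronic energy in the gas phase.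

Last come the continuum models. Take one medium first: the barrier, counted from the separated molecules, moves by 0.5 kcal/mol on the way from the gas phase into a conductor-like polarizable continuum model of acetonitrile, at B3LYP-D3(BJ)/def2-SVP, in electronic energy: the two values count as about the same, while the barrier, counted from the separated molecules, rises by 1.4 kcal/mol on the way from the gas phase into the SMD (solvation model based on density) continuum model of acetonitrile, at B3LYP-D3(BJ)/def2-SVP, in electronic energy. For the other medium, the barrier, counted from the separated molecules, moves by 0.3 kcal/mol on the way from the gas phase into a conductor-like polarizable continuum model of toluene, at B3LYP-D3(BJ)/def2-SVP, in electronic energy: the two values count as about the same, while the barrier, counted from the separated molecules, rises by 1.6 kcal/mol on the way from the gas phase into the SMD (solvation model based on density) continuum model of toluene, at B3LYP-D3(BJ)/def2-SVP, in electronic energy.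

Where does the step lead? The step has a reaction energy of 3.2 kcal/mol at ωB97M-V/def2-TZVP//B3LYP-D3(BJ)/def2-SVP in the gas phase, in electronic energy, between the minima at the two ends of the path. It also has a reaction energy of 10.1 kcal/mol at B3LYP-D3(BJ)/def2-SVP in the gas phase, in electronic energy, between the minima at the two ends of the path. The separate molecules give a reaction energy of -2.6 kcal/mol at ωB97M-V/def2-TZVP//B3LYP-D3(BJ)/def2-SVP in the gas phase, in electronic energy, between the separate, relaxed molecules of the two sides. The blind forecast of -2.0 kcal/mol for the reaction energy in electronic energy between the separate, relaxed molecules of the two sides at ωB97M-V/def2-TZVP//B3LYP-D3(BJ)/def2-SVP in the gas phase turned out 0.6 kcal/mol too high, which counts as a hit.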